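`O=[C:3](O)[CH3:1].O[OH:6]`

Study note, for later use. The bonds of this step change in a ring of four reacting atoms at the saddle point, C1, C3, O6 and H6, and the reaction as drawn is `O=[C:3](O)[CH3:1].O[OH:6]>>[CH4:1].O=[C:3](O)[O:6]O`. The bonds that change in this step: a carbon-hydrogen bond forms, a carbon-oxygen bond forms, a carbon-carbon bond breaks and a hydrogen-oxygen bond breaks; the members of its class, steps that start from two molecules, drawn from a public data set and recomputed here, share this pattern. Of a structure only the changing bonds, and which of them have an atom in common, decide on membership; 10 non-hydrogen atoms is the largest member's size.

One reactant is acetic acid, `O=[C:3](O)[CH3:1]`. C3 is its carboxyl carbon, and it carries a doubly bound oxygen, a hydroxyl group and the methyl carbon C1. Besides C3, C1 bears three hydrogens. The other reactant is hydrogen peroxide, `O[OH:6]`. Its two ends are equivalent as drawn; the label O6 marks the oxygen that reacts, and H6 is the hydrogen on it. O6 also bears a further oxygen, which carries a hydrogen of its own. Both molecules are neutral as drawn. C1 and C3 are the two carbons of the acid, and C1-C3 breaks, so these carbons end up in separate products. O6-H6 breaks as well. C1-H6 forms, and C1 now bears four hydrogens: that product is methane, `[CH4:1]`. C3-O6 forms, and in `O=[C:3](O)[O:6]O` C3 now bears O6 beside its doubly bound oxygen and hydroxyl group, while O6 bears C3 and its oxygen neighbour.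

The two barriers are taken from the separated molecules; one level serves throughout, B3LYP-D3(BJ)/def2-SVP in the gas phase, for geometries and harmonic frequencies too; in this class two molecules meet at the saddle point. The energy that vibrations keep at absolute zero, the zero-point energy, differs between starting point and saddle point: that difference is added to the electronic barrier. With zero-point energy the barrier of this step reads 65.5 kcal/mol, in electronic energy 68.1 kcal/mol: they differ by the correction, -2.6 kcal/mol. The class is counted over 66 steps: their median correction is -3.2 kcal/mol, and four in five of them fall between -4.1 kcal/mol and -1.3 kcal/mol; the step told here lies inside that range. Taking 3.2 kcal/mol off the electronic barrier of each of these steps gave the one with zero-point energy to within 1.9 kcal/mol in at least four cases in five: the margin to keep. 68.1 kcal/mol less 3.2 kcal/mol leaves 64.9 kcal/mol; computed: 65.5 kcal/mol; the gap, 0.6 kcal/mol, lies inside the margin.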